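Let us put `CN1C[CH:6]=[C:1](N)[N:3]=[C:8]1N` on the board and read it slowly. The ring as drawn has six members. C6 is a ring carbon that carries one hydrogen; on one side it is joined to a methylene group, which leads on to the nitrogen that bears the methyl group, and on the other side it is double-bonded to C1. C1 carries an amino group and is singly bonded to N3. N3 in turn is double-bonded to C8, and C8 carries an amino group of its own and is bonded to the methylated nitrogen. The chain we care about runs C6, C1, N3, C8: two double bonds with a single bond between them, all inside the ring.

Now the product, `CN1C[CH:6]2[C:8]1(N)[N:3]=[C:1]2N`. C8-C6 forms, across the ring. C1-C6 drops to a single bond, C1-N3 rises to a double bond, and C8-N3 drops to a single bond. Both amino groups stay where they were, and C8 ends up with four single bonds. At the saddle point the reacting atoms form a ring of four atoms, namely C6, C1, N3 and C8.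

What do we want to know? How high is the climb to that saddle point, and where does the product lie against the reactant? And how much does each number move when we change the level while keeping the geometries?

We need a convention before any energy goes on the board: the level is B3LYP-D3(BJ)/def2-SVP in the gas phase and the energies are given in electronic energy, unless something else is named; a barrier is counted from the minimum at the reactant end of the path.

We begin with the level that found the geometries. For the ring closure the calculation finds a barrier in electronic energy above the minimum at the reactant end of the path at B3LYP-D3(BJ)/def2-SVP in the gas phase that comes to 55.5 kcal/mol. Across the whole step it comes with a reaction energy of 47.2 kcal/mol in electronic energy between the minima at the two ends of the path at B3LYP-D3(BJ)/def2-SVP in the gas phase.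

Next we move to the second level on our board. The single points yield a barrier in electronic energy above the minimum at the reactant end of the path at B3LYP/def2-SVP//B3LYP-D3(BJ)/def2-SVP in the gas phase that comes to 55.0 kcal/mol. Beside it stands a reaction energy of 46.6 kcal/mol in electronic energy between the minima at the two ends of the path at B3LYP/def2-SVP//B3LYP-D3(BJ)/def2-SVP in the gas phase. As for the size of that change, at B3LYP-D3(BJ)/def2-SVP, in electronic energy, the D3(BJ) dispersion term moves the barrier, counted from the minimum at the reactant end of the path, by 0.6 kcal/mol, which counts as about the same.

Then we go to the third level on our board. Here we get a barrier in electronic energy above the minimum at the reactant end of the path at M06-2X/def2-TZVP//B3LYP-D3(BJ)/def2-SVP in the gas phase that comes to 55.1 kcal/mol. From end to end of the path we have a reaction energy of 44.5 kcal/mol in electronic energy between the minima at the two ends of the path at M06-2X/def2-TZVP//B3LYP-D3(BJ)/def2-SVP in the gas phase. For the comparison with where we began, set against B3LYP-D3(BJ)/def2-SVP, M06-2X/def2-TZVP//B3LYP-D3(BJ)/def2-SVP moves the barrier, counted from the minimum at the reactant end of the path, by 0.4 kcal/mol, which counts as about the same, both in electronic energy in the gas phase.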